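Both sides of this step keep the same organic frame: a benzene ring fused to a five-membered ring, with an isopropyl group on the benzene ring and a carbon of the five-membered ring bearing methyl and hydroxyl groups. Both sides also keep the same ligands on the metal. The change runs through the acetyl group on that benzene ring and the hydrogen on the metal.

`CC(C)c1cc([C:3](C)=[O:8])cc2c1CC[C@]2(C)O.[MnH:6]<-1<-2(<-[C-]#[O+])(<-[C-]#[O+])<-[NH:7](CC[P:1]2(C)C)CC[P:4]1(C)C>>CC(C)c1cc([C@H:3](C)[O-:8])cc2c1CC[C@]2(C)O.[Mn+:6]<-1<-2(<-[C-]#[O+])(<-[NH:7](CC[P:4]1(C)C)CC[P:1]2(C)C)<-[C-]#[O+]`

What happens here is the shift of a hydride from a pincer complex of manganese to a carbonyl group, as far as the ion pair. As drawn, C3-H6 forms, and Mn6-H6 breaks. Both energies and geometries are those of the neural network potential OrbMol v2. In the starting complex Mn6 carries two carbon monoxide ligands and an amine pincer with two dimethylphosphino arms. Each arm runs from N7 through an ethylene bridge to its phosphorus atom, P1 or P4, and both phosphorus atoms sit on Mn6 beside N7. N7 also carries H7, and H6 is the hydride on Mn6. On the organic partner, C3 holds O8 by a double bond and carries a methyl group and the benzene ring. In the end drawing, O8 bears a negative charge and Mn6 a positive charge.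

The drawing leaves several matters open. Do the partners begin apart or together? Which spin state does the complex take? Does H6 lose all contact with Mn6? What holds the charged O8?

At the start the two drawn molecules lie together as one complex. All three points were computed as singlets. No bond lengths are given for the start and the end, as too few were checked.

The moving hydride comes first. C3-H6 is 1.63 Å at the top of the barrier, and Mn6-H6 is 1.72 Å at the top of the barrier. The pair H7 and O8 comes next. O8···H7 is 1.72 Å at the top of the barrier, and N7-H7 measures 1.03 Å at the top of the barrier. The acetyl group gives one further length. At the top of the barrier O8-C3 is 1.25 Å. The pincer keeps all its donor atoms on the metal at this point. At the top of the barrier Mn6-N7 stands at 2.13 Å, and Mn6-P1 is 2.27 Å at the top of the barrier. Mn6-P4 is 2.24 Å at the top of the barrier.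

In the final form, C3 carries the former H6, O8, a methyl group and the benzene ring, and it is now a stereocentre with the configuration drawn. The drawing omits it, but at the end H6 is still held by Mn6 as well. The step ends at an ion pair, in which O8 is held by H7 on N7.

OrbMol v2 approximates ωB97M-V/def2-TZVPD, and a small network taught at this level on similar steps corrected its electronic energies. Zero-point energy is missing from the electronic energies, while a hydrogen moves in this step. Counting starts at the starting minimum, with gas-phase electronic energy. The hydride passes over a 9.3 kcal/mol barrier. Just one starting arrangement and conformer of the partners was followed. Counted from the start, the final form is 5.2 kcal/mol higher.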